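Look at the drawn partners and note what sits where. The diene `O=[N+]([O-])/[CH:6]=[CH:3]/[CH:1]=[CH2:8]` carries its nitro group on C6, at one end, while C8 at the other end is a bare methylene end. The aldehyde `CN(C)C(=O)C[CH:2]=[O:5]` brings C2 and O5, and C2 is bonded to a methylene that carries the dimethylcarbamoyl group. In the other member the aldehyde is `Brc1ccc(C[CH:2]=[O:5])cc1`, and that same methylene carries a 4-bromophenyl group. What is changed? One group: it stands on the methylene next to C2, and it is bonded to no reacting atom.

Draw the dimethylcarbamoyl reaction out and you get `O=[N+]([O-])/[CH:6]=[CH:3]/[CH:1]=[CH2:8].CN(C)C(=O)C[CH:2]=[O:5]>>CN(C)C(=O)C[C@H:2]1[CH2:8][CH:1]=[CH:3][C@H:6]([N+](=O)[O-])[O:5]1`. Two bonds form, C8-C2 and C6-O5, and C2-O5 drops to a single bond. C8-C1 and C3-C6 drop to single bonds too, C1-C3 rises to a double bond, and a ring of six atoms closes. The 4-bromophenyl member changes the same bonds.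

What might you expect from the structures alone? The forecaster reasoned that the 4-bromophenyl ring had no lone pair able to reach the reacting carbon. The dimethylcarbamoyl group should slightly dull the nucleophilicity of O5 by induction. Its carbonyl oxygen might fold back toward C2 and C6, and that contact should stabilise the transition state electrostatically. The forecaster judged that such contacts would outweigh the inductive penalty. The forecaster concluded that the dimethylcarbamoyl member would have the lower barrier. The forecaster reasoned that one carbon of distance from the reacting atom would damp the gap between the two barriers.

The level is ωB97M-V/def2-TZVP//B3LYP-D3(BJ)/def2-SVP in the gas phase, the energies are given in electronic energy and a barrier is counted from the separated molecules, unless something else is named. The blind forecast that the dimethylcarbamoyl member would have the lower barrier holds: the barrier in electronic energy above the separated molecules at ωB97M-V/def2-TZVP//B3LYP-D3(BJ)/def2-SVP in the gas phase for the dimethylcarbamoyl member, 23.2 kcal/mol, is lower than that for the 4-bromophenyl member, 25.8 kcal/mol. On the margin between the two, the blind forecast of 1.5 kcal/mol for the gap by which the dimethylcarbamoyl member would lie below the other, both barriers taken in electronic energy above the separated molecules at ωB97M-V/def2-TZVP//B3LYP-D3(BJ)/def2-SVP in the gas phase, came out 1.1 kcal/mol too small, which counts as a hit.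

What does swapping the group do to the barrier, then? The barrier in electronic energy above the separated molecules at ωB97M-V/def2-TZVP//B3LYP-D3(BJ)/def2-SVP in the gas phase of the 4-bromophenyl member lies 2.6 kcal/mol above that of the dimethylcarbamoyl member.

Now turn to the transition states, and first fix your terms: by bond order is meant the Wiberg bond order in the IAO basis, by charge the IAO charge, at B3LYP-D3(BJ)/def2-SVP. The methylene that carries the group is bonded to C2. The bond to ask about is C8-C2, then C6-O5, with the charges on C8, C6, C2 and O5 beside them. What do you find? The two members are about the same in the mean share of their change in bond order that the two forming bonds have made, the charge on C8, the charge on C6, the charge on C2, the charge on O5 and the synchronicity, all at the transition state.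

Where does each transition state sit on the path? The transition state is central in both members.

And where does the step end? The reaction energy in electronic energy between the separate, relaxed molecules of the two sides at ωB97M-V/def2-TZVP//B3LYP-D3(BJ)/def2-SVP in the gas phase for the dimethylcarbamoyl member, -33.3 kcal/mol, and that for the 4-bromophenyl member, -33.0 kcal/mol, are about the same.

Finally, you can set the two barriers beside those of the method used for the geometries: the barrier in electronic energy above the separated molecules at B3LYP-D3(BJ)/def2-SVP in the gas phase for the dimethylcarbamoyl member, 16.2 kcal/mol, is lower than that for the 4-bromophenyl member, 19.9 kcal/mol.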